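`[CH2:6]=[CH2:9].[H]/N=C/[C:3](=O)[CH2:4]C`

Two bonds to make, C9-C3 and C6-C4, and one to break, C4-C3: you read all three off `[CH2:6]=[CH2:9].[H]/N=C/[C:3](=O)[CH2:4]C>>[H]/N=C/[C:3](=O)[CH2:9][CH2:6][CH2:4]C`. Steps of two public data sets, computed anew, with the same pattern of forming, breaking and order-changing bonds between the same elements make up its class.

So what are you looking at? One partner is ethylene: two carbons, C6 and C9, joined by a double bond, each bearing two hydrogens and nothing else. The other molecule is a ketone with an imine group right beside its carbonyl, and its carbonyl carbon is C3. What does C3 carry? A doubly bonded oxygen, the imine carbon, and C4. The imine carbon bears one hydrogen and a double bond to a nitrogen that has a hydrogen of its own. And C4? It is a methylene carbon, with two hydrogens, a methyl group and the single bond to C3. That single bond, C4-C3, is the one that breaks. The carbon-oxygen double bond and the carbon-nitrogen double bond are drawn the same on both sides of the arrow, so you can leave those two aside.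

What happens on the ethylene side? C9-C6 drops to a single bond. How many atoms take part in the bond changes? Four: C3, C4, C6 and C9, and at the saddle point these reacting atoms form a ring of four atoms. The product is an open chain in which the two ethylene carbons stand as new methylene links between C3 and C4: C3 keeps its oxygen and the imine carbon and now bears C9, while C4 keeps its methyl group and now bears C6.

The geometries come from B3LYP-D3(BJ)/def2-SVP; the barriers, electronic energies in the gas phase, count from the separated molecules. 69.3 kcal/mol at M06-2X/def2-TZVP, 70.5 kcal/mol at ωB97M-V/def2-TZVP: this step's barrier moves by +1.2 kcal/mol between the two. Its class, 189 steps computed alike, has a median of +0.1 kcal/mol for that change, with eight of ten from -1.0 kcal/mol to +1.5 kcal/mol: this step lies inside that span. The class's median move, +0.1 kcal/mol, is small: what counts on a next step of this class computed alike is the allowance: the barrier at M06-2X/def2-TZVP with the median added came within 1.4 kcal/mol of the barrier at ωB97M-V/def2-TZVP in eight of ten or more of these steps. For this step too the sum came within the allowance: 69.4 kcal/mol, 1.1 kcal/mol from its barrier at ωB97M-V/def2-TZVP; without the median added the miss is 1.2 kcal/mol; this step is one of the 189 steps counted.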